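`CC(C)[N:7]=[N+:5]=[N-:4].C[C:9](C)=[CH:1]CC#N`

The ring of atoms in which the bonds change holds five atoms at the saddle point, N7, N5, N4, C9 and C1, and they belong to this reaction: `CC(C)[N:7]=[N+:5]=[N-:4].C[C:9](C)=[CH:1]CC#N>>CC(C)[N:7]1[N:5]=[N:4][C:9](C)(C)[C@H:1]1CC#N`.

As drawn, from left to right, this step is a 1,3-dipolar cycloaddition of an azide to an alkene.

Which atoms meet? N7 is the azide nitrogen that carries the isopropyl group, N4 is the terminal nitrogen, and N5 stands between them. C9 carries two methyl groups, and C1 carries a hydrogen and the methylene group joined to the cyano group. Two bonds form: N7-C1 and N4-C9. In the drawn product, N7-N5 drops to a single bond and C1-C9 drops to a single bond.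

Where do the structures come from? The saddle point and the minima on both sides were optimised at B3LYP-D3(BJ)/def2-SVP, and each other level named below is a single point on those geometries. Two questions stay open: what barrier does each level give, and how far does each stand from the barrier of the geometry's own level?

How high is the barrier at the level of the geometry? The setting, unless another is named: electronic energy, B3LYP-D3(BJ)/def2-SVP, the gas phase, with a barrier measured from the separated molecules. The step has a barrier of 14.4 kcal/mol above the separated molecules, in electronic energy at B3LYP-D3(BJ)/def2-SVP in the gas phase.

What do the single points give for the same step? At the saddle point and minima already in hand, the calculation yields a barrier of 18.7 kcal/mol above the separated molecules, in electronic energy at M06-2X/6-31G(d)//B3LYP-D3(BJ)/def2-SVP in the gas phase. The next single points yield a barrier of 21.1 kcal/mol above the separated molecules, in electronic energy at ωB97X-D/6-311+G(d,p)//B3LYP-D3(BJ)/def2-SVP in the gas phase.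

What separates the two sides of the reaction? The drawn reactants and product are joined by a reaction energy that comes to -28.3 kcal/mol between the separate, relaxed molecules of the two sides, in electronic energy at B3LYP-D3(BJ)/def2-SVP in the gas phase. The single points on those minima come to a reaction energy that comes to -35.9 kcal/mol between the separate, relaxed molecules of the two sides, in electronic energy at M06-2X/6-31G(d)//B3LYP-D3(BJ)/def2-SVP in the gas phase. The remaining level has a reaction energy that comes to -32.7 kcal/mol between the separate, relaxed molecules of the two sides, in electronic energy at ωB97X-D/6-311+G(d,p)//B3LYP-D3(BJ)/def2-SVP in the gas phase.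

How large is the shift in the barrier at each level, taken in the same order? Set against B3LYP-D3(BJ)/def2-SVP, M06-2X/6-31G(d)//B3LYP-D3(BJ)/def2-SVP raises the barrier, counted from the separated molecules, by 4.3 kcal/mol; both barriers are in electronic energy in the gas phase. Next, set against B3LYP-D3(BJ)/def2-SVP, ωB97X-D/6-311+G(d,p)//B3LYP-D3(BJ)/def2-SVP raises the barrier, counted from the separated molecules, by 6.7 kcal/mol; both barriers are in electronic energy in the gas phase.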